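`CC(=O)O[C:2]1=[CH:9][C@H:3](C)[O:6]1`

Which bonds have to be made and broken among C2, C9, C3 and O6 in this reaction: `CC(=O)O[C:2]1=[CH:9][C@H:3](C)[O:6]1>>CC(=O)O[C:2](/[CH:9]=[CH:3]/C)=[O:6]`? The step drawn here, read from left to right, is a four-electron ring opening of a 2H-oxete.

Start on the left. What do you have there? A four-membered ring, with C2, C9, C3 and O6 in that order around it, and O6 bonded to both C2 and C3. C2 and C9 share the ring's double bond. And what sits on each of these atoms? C2 carries an acetoxy group, attached through its single-bonded oxygen. C9 carries one hydrogen. C3 carries a methyl group and one hydrogen, and it is a stereocentre, as the drawing marks. O6 carries nothing beyond its two ring bonds.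

Now take the changes one at a time. O6-C3 breaks, and this is the one bond that is lost outright, so the ring opens. Do you need a bond between two atoms that were unconnected on the left? You do not: the other three changes all fall on pairs that are already joined. O6-C2 rises to a double bond. C9-C3 rises to a double bond. C2-C9 drops to a single bond.

What is new on the right? An open chain, a mixed anhydride, in which O6 is now the carbonyl oxygen on C2, next to the acetoxy group. C3 now bears its methyl group and hydrogen on a double bond to C9, and it is a stereocentre no longer. As drawn, the methyl group and C2 stand trans across that double bond.

Electronic energies in the gas phase, barriers from the reactant at its lowest located minimum; both levels on geometries from B3LYP-D3(BJ)/def2-SVP. The barrier of this step: 19.2 kcal/mol at B3LYP-D3(BJ)/def2-SVP; 21.8 kcal/mol at ωB97M-V/def2-TZVP; the move, +2.6 kcal/mol. Over 206 steps of the class, computed alike, that change has a median of +3.3 kcal/mol; its middle eight tenths run from +2.5 kcal/mol to +4.7 kcal/mol: this step lies inside that span. A next step of this class computed alike: its barrier at B3LYP-D3(BJ)/def2-SVP plus the class's median, give or take 1.4 kcal/mol, is what to expect at ωB97M-V/def2-TZVP: it held in eight of ten or more of these steps. For this step too the sum came within the allowance: 22.5 kcal/mol, 0.7 kcal/mol from its barrier at ωB97M-V/def2-TZVP.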